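Study note on one ring closure: `C[C:5]#[N+:4][N-:9]/[C:2](C)=[N:3]/C(F)(F)F>>C[c:5]1[n:4][n:9][c:2](C)[n:3]1C(F)(F)F`.

Groups first. C5 and C2 each carry a methyl group, and N3 carries the trifluoromethyl group. N4 and N9 carry no substituent at all. Along the chain, C5 is triple-bonded to N4, N4 is singly bonded to N9, N9 is singly bonded to C2, and C2 is double-bonded to N3. Formal charges: plus on N4, minus on N9. As drawn, N9 and the trifluoromethyl group stand on opposite sides of C2-N3. The reactant is therefore an open chain of five atoms, with C5 at one end and N3 at the other.

Now the product. C5 and N3 are bonded, and the chain has become a five-membered ring of two carbons and three nitrogens. N4 and N9 are neighbours in that ring, and N3, with its trifluoromethyl group, stands between the two methyl-bearing carbons. No atom enters or leaves and no hydrogen moves, so reactant and product are isomers. The product carries no formal charges.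

Bookkeeping: one bond forms, C5-N3, and none breaks. Three curved arrows cover the change on the drawing. The lone pair that gives N9 its minus charge moves into N9-C2, one pair of C2-N3 moves over to make C5-N3, and one pair of C5-N4 lands on N4 as a lone pair, which cancels the plus charge there. Written with localised double bonds, the ring has them at C5-N4 and N9-C2, and C2-N3 is a single bond.

How high is the saddle point between these two ends of the path?

Each number in a solvent rests on single points at the gas-phase geometries, in electronic energy at B3LYP-D3(BJ)/def2-SVP, and is set against the gas phase; the barrier is counted from the minimum at the reactant end of the path; up to 0.5 kcal/mol counts as about the same.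

The calculation finds a barrier of 4.9 kcal/mol in the gas phase for this ring closure.

For acetonitrile, the conductor-like model raises the barrier by 1.9 kcal/mol; SMD raises it by 2.1 kcal/mol.

For toluene, the conductor-like model raises the barrier by 1.0 kcal/mol; SMD raises it by 1.2 kcal/mol.

Of the two solvents in the conductor-like model, acetonitrile gives the higher barrier, by 0.9 kcal/mol.

Charges are IAO charges.

The labelled atoms are C5, N4, N9, C2 and N3, the chain from the methyl-bearing carbon at one end to the nitrogen with the trifluoromethyl group at the other; at them C5-N3 forms, N9-C2 rises to a double bond, C5-N4 drops to a double bond and C2-N3 drops to a single bond.

Signs aside, the labelled atoms bear about as much charge at the transition state as at the reactant end of the path.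

Take 100 steps computed alike whose labelled atoms bear about as much charge, signs aside, at the transition state: acetonitrile in the conductor-like model lowers the barrier in 46 of them, leaves it about the same in 36 and raises it in 18; this step is among the 18 with the higher barrier; in SMD acetonitrile raises this step's barrier.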